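`Cl[C:9]#[N+:1][O-:2].CC(C)(C)[C:5](C1CC1)=[S:4]`

Let me start with what stays put. Both reactions take the same partner, `CC(C)(C)[C:5](=[S:4])C1CC1`, with a tert-butyl group and a three-membered ring on C5, and S4 double-bonded to C5. Both also bring the same three-atom chain: C9, N1 and O2. I write out the chloro case as drawn: `Cl[C:9]#[N+:1][O-:2].CC(C)(C)[C:5](C1CC1)=[S:4]>>CC(C)(C)[C@@:5]1(C2CC2)[O:2][N:1]=[C:9](Cl)[S:4]1`. I read the bonds off it. C9-S4 forms. O2-C5 forms. S4-C5 drops to a single bond, and N1-C9 drops from a triple to a double bond. A ring of five atoms closes, holding C5, O2, N1, C9 and S4. The cyano case is drawn the same way.

Now the one change. The chloro member starts from `[O-:2][N+:1]#[C:9]Cl`. The cyano member starts from `N#C[C:9]#[N+:1][O-:2]`. The group differs on C9 and nowhere else. C9 is itself a reacting atom: it gains a bond to S4.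

My questions are clear. How high is each barrier? How far has each new bond come at the transition state? How evenly do the two new bonds change? Where does each reaction end?

Energies come next. Unless the sentence names something else, read every energy as electronic energy at ωB97M-V/def2-TZVP on geometries from B3LYP-D3(BJ)/def2-SVP in the gas phase and every barrier as measured from the separated molecules. I take the group on C9 in turn, and from the cyano member to the chloro member the barrier in electronic energy above the separated molecules at ωB97M-V/def2-TZVP//B3LYP-D3(BJ)/def2-SVP in the gas phase goes down by 4.0 kcal/mol, from 6.4 kcal/mol to 2.4 kcal/mol.

Now I look inside each transition state. A word on terms: by bond order is meant the Wiberg bond order in the IAO basis, at B3LYP-D3(BJ)/def2-SVP. I place the saddle point on the path: the transition state is early in both members.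

The group stands on C9. The next bond to ask about is C9-S4. How far has it come in each member? The share of its change in bond order that C9-S4 has made at the transition state of the cyano member, 27%, is larger than that at the transition state of the chloro member, 21%.

I turn to the other new bond and to the mean of the pair. The two members are about the same in the mean share of their change in bond order that the two forming bonds have made and the share of its change in bond order that O2-C5 has made, all at the transition state.

How evenly do the two new bonds change? The synchronicity at the transition state of the cyano member, 0.76, is smaller than that at the transition state of the chloro member, 0.84.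

Where does each reaction end? I go on to the products. The reaction energy in electronic energy between the separate, relaxed molecules of the two sides at ωB97M-V/def2-TZVP//B3LYP-D3(BJ)/def2-SVP in the gas phase for the chloro member, -54.9 kcal/mol, is lower than that for the cyano member, -46.4 kcal/mol.

I go back to the barriers once more. The barrier in electronic energy above the separated molecules at B3LYP-D3(BJ)/def2-SVP in the gas phase for the chloro member, -2.5 kcal/mol, is lower than that for the cyano member, 2.8 kcal/mol.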